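The bonds to be made and broken in `O=[C:5]1C[CH:3]=[C:1](O)C=[N:7]1>>O=[C:5]1C[CH:3]1[C:1]1(O)C=[N:7]1` are these: C5-C3 forms, C1-N7 forms, and C5-N7 breaks. In this step, as in every member of its class, a carbon-carbon bond forms, a carbon-nitrogen bond forms, a carbon-nitrogen bond breaks and a carbon-carbon double bond becomes a single bond; the members are steps that start from one molecule, all from two public data sets and recomputed here. Membership goes by the changing bonds and by which of them share an atom, not by what else the molecule bears; the largest member has 10 non-hydrogen atoms. The reactant is one molecule, a six-membered ring of five carbons and one nitrogen. From the carbonyl carbon C5 the ring runs through a methylene carbon to C3, across a double bond to C1, through a methine carbon to N7, and back to C5 by a single bond. C3 bears one hydrogen and C1 bears a hydroxyl group, while N7 bears no hydrogen and is doubly bonded to the methine carbon. At the saddle point the reacting atoms C5, C3, C1 and N7 form a ring of four atoms. C1-C3 drops to a single bond in the same step. The product has two three-membered rings joined by that bond. One ring is made of C5, C3 and the methylene carbon, and it is a cyclopropanone. The other is made of C1, N7 and the methine carbon, and it is an azirine. C1 now bears the hydroxyl group, N7, the methine carbon and C3, and N7 now has C1 in place of C5 as its singly bonded neighbour. Barriers from the minimum at the reactant end of the path, in electronic energy, in the gas phase, on geometries optimised at B3LYP-D3(BJ)/def2-SVP. The barrier of this step: 91.2 kcal/mol at B3LYP-D3(BJ)/def2-SVP; 93.2 kcal/mol at ωB97M-V/def2-TZVP; the move, +2.0 kcal/mol. Eight of ten of the 182 steps of its class computed alike show a move between -3.8 kcal/mol and +2.4 kcal/mol, with a median of -1.7 kcal/mol: this step lies inside that span. The class moves by -1.7 kcal/mol in the median, by less than its allowance; on a single step the median may help or not; for a next step computed alike expect the barrier at ωB97M-V/def2-TZVP within 4.1 kcal/mol of its barrier at B3LYP-D3(BJ)/def2-SVP plus the class's median: eight of ten or more of the counted steps lay inside. 2.0 kcal/mol is this step's miss with nothing added, 3.7 kcal/mol its miss with the median added (91.2 kcal/mol gives 89.5 kcal/mol, against 93.2 kcal/mol at ωB97M-V/def2-TZVP); the second is within the allowance; for this one step adding the median widens the miss. This step belongs to the 182 steps counted.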